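In `C/[CH:7]=[NH+:1]\[CH-:8]N.C[CH:4](C)O>>C[CH2:7][NH:1][CH:8](N)[C:4](C)(C)O`, a methyl group and one hydrogen sit on C7, an amino group and one hydrogen sit on C8, and N1 stands between these two carbons with one hydrogen of its own, while C4 of the alcohol carries two methyl groups, a hydroxyl group and H4. The steps of one class all share one pattern of changing bonds between the same elements; in this step a carbon-carbon bond forms, a carbon-hydrogen bond forms, a carbon-hydrogen bond breaks and a carbon-nitrogen double bond becomes a single bond; the members are steps that start from two molecules, taken from a public data set and computed anew. In the steps of one class the same bonds change and the same ones share an atom; the members have at most 10 non-hydrogen atoms. One molecule, `C/[CH:7]=[NH+:1]\[CH-:8]N`, is an open chain with a formal positive charge on N1 and a formal negative charge on C8, and a double bond joins N1 to C7. The other, `C[CH:4](C)O`, is a secondary alcohol, and H4 stands on its central carbon C4, the carbon that bears the hydroxyl group. The new bond C4-C8 joins that central carbon to the negatively charged end of the chain. The C4-H4 bond breaks and the C7-H4 bond forms, which carries H4 to the opposite end of the chain. C7-N1 drops to a single bond. At the saddle point the reacting atoms form a ring of five atoms: C4, H4, C7, N1 and C8. New in the product, `C[CH2:7][NH:1][CH:8](N)[C:4](C)(C)O`, are an ethyl group on N1, with C7 as its methylene carbon, and the link from C8 to C4; C8 bears the amino group and N1, C4 bears the hydroxyl group and two methyl groups, and both formal charges are gone. On geometries from B3LYP-D3(BJ)/def2-SVP throughout: electronic energies in the gas phase, with barriers from the separated molecules. At M06-2X/def2-TZVP this step's barrier is 28.0 kcal/mol, at ωB97M-V/def2-TZVP 26.5 kcal/mol: a move by -1.5 kcal/mol. The 78 steps of its class computed alike show -1.2 kcal/mol in the median for that change, eight of ten between -1.8 kcal/mol and -0.5 kcal/mol: this step lies inside that span. What to allow for on a next step of this class computed alike: 0.7 kcal/mol around the barrier at M06-2X/def2-TZVP with the class's median added, as in eight of ten or more of these steps. This step's own barriers, 28.0 kcal/mol at M06-2X/def2-TZVP and 26.5 kcal/mol at ωB97M-V/def2-TZVP, differ by 1.5 kcal/mol; adding the median gives 26.8 kcal/mol and leaves 0.3 kcal/mol: within the allowance. This step is itself among the 78 steps counted.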